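Student: How high is the barrier for this rearrangement, and which of the numbers I see quoted is the real one?

Let us begin with the drawn structure, `FC(F)(F)/[CH:1]=[CH:7]/[O:6][CH2:2][CH:9]=[CH2:5]`. An oxygen, O6, links two unsaturated arms. On one side it is bonded to C7, which is doubly bonded to C1, and C1 carries the trifluoromethyl group. On the other side O6 is bonded to the methylene carbon C2, which leads through C9 to the terminal methylene carbon C5. The product is `FC(F)(F)[C@@H:1]([CH2:5][CH:9]=[CH2:2])[CH:7]=[O:6]`. To get there, C1-C5 forms and O6-C2 breaks. C7-O6 rises to a double bond, C2-C9 rises to a double bond, C1-C7 drops to a single bond, and C9-C5 drops to a single bond. The reacting atoms form a ring of six atoms at the transition state, in a chair shape.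

A forecaster who saw only the structures reasoned that C1 has to donate electrons into the new bond. It thought that the trifluoromethyl group on C1 would weaken this donation, so the barrier should lie somewhat above that of an unsubstituted ether of this kind. For the reaction energy, the forecaster argued that trading a carbon-carbon double bond for a carbon-oxygen double bond should release energy. It also reasoned that the trifluoromethyl group would be more comfortable on the tetrahedral carbon of the product, so the step was expected to release more energy than the unsubstituted case.

Now to energies, and a convention comes with them: what follows is electronic energy at ωB97M-V/def2-TZVP on geometries from B3LYP-D3(BJ)/def2-SVP in the gas phase wherever nothing else is named, with each barrier counted from the reactant at its lowest located minimum. For this saddle point the calculation finds a barrier of 33.1 kcal/mol in electronic energy above the reactant at its lowest located minimum at ωB97M-V/def2-TZVP//B3LYP-D3(BJ)/def2-SVP in the gas phase. On the height of the climb, the blind forecast of 29.0 kcal/mol for the barrier in electronic energy above the reactant at its lowest located minimum at ωB97M-V/def2-TZVP//B3LYP-D3(BJ)/def2-SVP in the gas phase lies 4.1 kcal/mol under the calculated value. Across the whole step, the two sides are separated by a reaction energy in electronic energy between the separate, relaxed molecules of the two sides at ωB97M-V/def2-TZVP//B3LYP-D3(BJ)/def2-SVP in the gas phase that comes to -14.8 kcal/mol. The blind forecast of -23.0 kcal/mol for the reaction energy in electronic energy between the separate, relaxed molecules of the two sides at ωB97M-V/def2-TZVP//B3LYP-D3(BJ)/def2-SVP in the gas phase lies 8.2 kcal/mol under the calculated value.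

Your question about several numbers starts with the zero of the count. Followed back along the path, the same saddle point has a barrier of 32.0 kcal/mol in electronic energy above the minimum at the reactant end of the path at ωB97M-V/def2-TZVP//B3LYP-D3(BJ)/def2-SVP in the gas phase.

Next comes the level of theory, with the geometries kept as they are: the barrier in electronic energy above the reactant at its lowest located minimum in the gas phase, always with the saddle point and the minima on both sides as optimised at B3LYP-D3(BJ)/def2-SVP, comes to 27.6 kcal/mol at B3LYP-D3(BJ)/def2-SVP, 25.8 kcal/mol at B3LYP-D3(BJ)/6-31G(d), 32.9 kcal/mol at M06-2X/6-311+G(d,p), 32.5 kcal/mol at ωB97X-D/6-311+G(d,p) and 33.1 kcal/mol at ωB97M-V/def2-TZVP. Set against the level of the geometry, going from B3LYP-D3(BJ)/def2-SVP to B3LYP-D3(BJ)/6-31G(d)//B3LYP-D3(BJ)/def2-SVP, in electronic energy in the gas phase, lowers the barrier, counted from the reactant at its lowest located minimum, by 1.8 kcal/mol. In the same comparison, going from B3LYP-D3(BJ)/def2-SVP to M06-2X/6-311+G(d,p)//B3LYP-D3(BJ)/def2-SVP, in electronic energy in the gas phase, raises the barrier, counted from the reactant at its lowest located minimum, by 5.3 kcal/mol, and going from B3LYP-D3(BJ)/def2-SVP to ωB97X-D/6-311+G(d,p)//B3LYP-D3(BJ)/def2-SVP, in electronic energy in the gas phase, raises the barrier, counted from the reactant at its lowest located minimum, by 4.9 kcal/mol.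

The medium remains. For acetonitrile, going from the gas phase to a conductor-like polarizable continuum model of acetonitrile at B3LYP-D3(BJ)/def2-SVP, in electronic energy, moves the barrier, counted from the reactant at its lowest located minimum, by 0.7 kcal/mol, which counts as about the same, and going from the gas phase to the SMD (solvation model based on density) continuum model of acetonitrile at B3LYP-D3(BJ)/def2-SVP, in electronic energy, moves the barrier, counted from the reactant at its lowest located minimum, by 0.8 kcal/mol, which counts as about the same. For toluene, going from the gas phase to a conductor-like polarizable continuum model of toluene at B3LYP-D3(BJ)/def2-SVP, in electronic energy, moves the barrier, counted from the reactant at its lowest located minimum, by 0.4 kcal/mol, which counts as about the same, and going from the gas phase to the SMD (solvation model based on density) continuum model of toluene at B3LYP-D3(BJ)/def2-SVP, in electronic energy, moves the barrier, counted from the reactant at its lowest located minimum, by 0.5 kcal/mol, which counts as about the same.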